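A: Start with what is drawn. The reactant `[H]/[N:2]=[C:3]1\[NH:1]NC=C[CH2:6]1` is a six-membered ring. C3 sits in it between the ring nitrogen N1 and the methylene carbon C6, and it carries the imine nitrogen N2 outside the ring. N2 bears one hydrogen. N1 is bonded to a second ring nitrogen, and C6 is next to the ring's carbon-carbon double bond.

B: And the product?

A: The product `C1=C[CH2:6][NH:2][C-:3]=[NH+:1]N1` is a seven-membered ring. C6-N2 forms and C6-C3 breaks, so N2 is taken into the ring between C6 and C3. C3 is drawn with a negative formal charge and N1 with a positive one. C6, C3 and N2 are the three reacting atoms, and they make a ring of three at the transition state.

B: What would one expect from that alone?

A: The forecaster reasoned that a saturated carbon should migrate poorly, since it has nothing that could hold it in a bridging position. It reasoned that the charge-separated product should lie high above the neutral reactant, so the barrier was expected to be very high.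

B: And the sequence?

A: The forecaster thought that C6 would have to leave C3 and swing toward N2, so the breaking bond should change earlier than the forming one. The forecaster argued that an endothermic step should have a late transition state. It expected no intermediate, so the path should run in one stage.

B: Then let us walk the path. Conventions, please.

A: Throughout, energies are given in electronic energy at B3LYP-D3(BJ)/def2-SVP in the gas phase, unless something else is named, and a barrier is counted from the minimum at the reactant end of the path. Also, the bond orders are of Wiberg's kind, in the IAO basis and the charges are IAO charges.

B: Where do the three atoms stand near the start of the stretch?

A: The calculation places them like this: 4% into the stretch of the path in which the bonds change, the electronic energy at B3LYP-D3(BJ)/def2-SVP in the gas phase stands at 59.1 kcal/mol above the minimum at the reactant end of the path; C6-N2 is 2.16 Å long (bond order 0.06), C6-C3 is 1.71 Å long (0.90).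

B: Next I would look at the top of the profile, at the same two distances from C6.

A: There, 43% into that stretch the energy stands at 95.0 kcal/mol; C6-N2 is 1.98 Å long (bond order 0.44), C6-C3 is 1.95 Å long (0.48).

B: Is that point the saddle?

A: By the calculation, the transition state lies at 43% of the stretch of the path in which the bonds change. On its position, the blind forecast that the transition state would be late does not hold: judged by how far the bond changes have come, the transition state is central.

B: So how high is the climb?

A: The calculation gives a 95.0 kcal/mol barrier in electronic energy above the minimum at the reactant end of the path at B3LYP-D3(BJ)/def2-SVP in the gas phase. On the same geometries it gives a 92.8 kcal/mol barrier in electronic energy above the minimum at the reactant end of the path at ωB97M-V/def2-TZVP//B3LYP-D3(BJ)/def2-SVP in the gas phase.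

B: And the estimate made from the structures?

A: On the height, the blind forecast of 52.0 kcal/mol for the barrier in electronic energy above the minimum at the reactant end of the path at B3LYP-D3(BJ)/def2-SVP in the gas phase came out 43.0 kcal/mol too low.

B: How do the two bonds to C6 share out their change along the stretch?

A: For the forming bond, C6-N2 reaches half of its change at 46% of the stretch of the path in which the bonds change. For the breaking bond, C6-C3 reaches half of its change at 41% of that stretch. On the sequence, the blind forecast that C6-C3 would change before C6-N2 along the path stays open: the calculation does not settle it.

B: Does anything interrupt the path between the two ends?

A: On its shape, the forecast that the path would run in one stage holds: the path runs in one stage.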